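`CC[C@@H:9](CC#N)[C:5](=O)[CH:4]=[N+:3]=[N-:2]`

We have three bonds to deal with on this board: C9-C4 has to be made, and C9-C5 and C4-N3 have to be broken, in the step `CC[C@@H:9](CC#N)[C:5](=O)[CH:4]=[N+:3]=[N-:2]>>CC[C@@H:9](CC#N)[CH:4]=[C:5]=O.[N:3]#[N:2]`. The step drawn here, read from left to right, is a Wolff rearrangement.

Let us read the left-hand structure atom by atom. C9 is a stereocentre carrying one hydrogen, an ethyl group and a cyanomethyl group, and its fourth bond goes to C5. C5 is a carbonyl carbon, with its oxygen, C9 and C4 as neighbours. C4 carries one hydrogen and is bonded to N3, and N3 is bonded to N2. That pair is the diazo group, with a formal plus on N3 and a formal minus on N2.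

Now the right-hand side. N3 and N2 stand as a molecule of their own, `[N:3]#[N:2]`, and N3-N2 rises to a triple bond. The other product is `CC[C@H:9]([CH:4]=[C:5]=O)CC#N`. C9 is bonded to C4 there, with the ethyl group, the cyanomethyl group and its hydrogen still on it. C5 has kept its oxygen and has C4 as its one carbon neighbour, so C5-C4 rises to a double bond. Nothing in our list of changing bonds touches the ethyl group or the cyano group.

Three questions go on the board. How high does the energy stand at the saddle point of this path? Where along the stretch of changing bonds does that saddle point lie? And do the bonds change together, or one after the other?

A word on conventions: what follows is electronic energy at B3LYP-D3(BJ)/def2-SVP in the gas phase wherever nothing else is named, with each barrier counted from the minimum at the reactant end of the path. Likewise, charges are IAO charges and bond orders are Wiberg bond orders in the IAO basis.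

Now to the crest of the path. There are three distances to read: the gap from C9 to C4, the link that C9 still has to C5, and the link from C4 to N3. At 42% of the stretch of the path in which the bonds change the electronic energy at B3LYP-D3(BJ)/def2-SVP in the gas phase is 47.6 kcal/mol above the minimum at the reactant end of the path, with C9-C4 at 2.28 Å (bond order 0.20), C9-C5 at 1.66 Å (0.72), C4-N3 at 2.25 Å (0.18).

How high is that crest? The climb comes out as a barrier of 47.6 kcal/mol in electronic energy above the minimum at the reactant end of the path at B3LYP-D3(BJ)/def2-SVP in the gas phase. Beside it we write a barrier of 37.6 kcal/mol in electronic energy above the minimum at the reactant end of the path at ωB97M-V/def2-TZVP//B3LYP-D3(BJ)/def2-SVP in the gas phase.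

Where the crest lies was our second question. The transition state comes at 42% of the stretch of the path in which the bonds change, and judged by how far the bond changes have come, the transition state is central.

That leaves the sequence of the bonds, and we take C4-N3 as the reference, with each of the other two set against it. Along the path the bonds change in one stage. Along the path C9-C4 lags behind C4-N3, and along the path C4-N3 changes before C9-C5. Let us also mark the place of that reference bond on the path. C4-N3 reaches half of its change at 17% of the stretch of the path in which the bonds change.

We walk on toward the right-hand side and read the same three distances again. The right-hand structure has C9 on C4, and C5 with no bond to C9, so these are the numbers to hold against those at the crest. At 98% of the stretch of the path in which the bonds change the electronic energy at B3LYP-D3(BJ)/def2-SVP in the gas phase is 2.9 kcal/mol below the minimum at the reactant end of the path, with C9-C4 at 1.57 Å (bond order 0.89), C9-C5 at 2.13 Å (0.08), C4-N3 at 2.90 Å (0.00). At 98% of that stretch the path is not yet at its end: the energy there lies 21.7 kcal/mol above the minimum at the product end of the path. The calculation gives a reaction energy of -24.6 kcal/mol in electronic energy between the minima at the two ends of the path at B3LYP-D3(BJ)/def2-SVP in the gas phase. With the geometries unchanged, a better level, ωB97M-V/def2-TZVP, gives this step a reaction energy of -35.2 kcal/mol.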